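What bonds change in the step `C[C:9](=[O:3])[SiH2:1]c1ccco1>>C[C:9][O:3][SiH2:1]c1ccco1`, and what does the calculation give for its barrier? The bond to be made is Si1-O3 and the bond to be broken is Si1-C9, and C9-O3 drops to a single bond in the same step. As drawn, from left to right, this step is a 1,2-shift of silicon from carbon to oxygen in an acylsilane. In the reactant `C[C:9](=[O:3])[SiH2:1]c1ccco1`, C9 is the carbonyl carbon. It carries three groups as drawn: the methyl group, O3 through a double bond, and Si1. O3 is bonded to C9 alone. Si1 has four single bonds: to C9, to two hydrogens, and to a furan ring, at the ring carbon next to the ring oxygen. That ring has five atoms, four carbons and one oxygen. No hydrogen stands on C9 or on O3, and every atom is neutral as drawn. The three reacting atoms form a chain, O3 to C9 to Si1, so Si1 and O3 are both neighbours of the same carbon, and the new bond joins the two ends of this chain. The methyl group stays on C9, and the two hydrogens and the furan ring stay on Si1. What is new in the product `C[C:9][O:3][SiH2:1]c1ccco1` is the Si1-O3 bond. O3 now bears two single bonds, to C9 and to Si1. Si1 again bears four single bonds, with O3 in the place of C9. C9 now bears two bonds alone, to the methyl carbon and to O3, and is drawn as a neutral carbene carbon. Counted from the reactant at its lowest located minimum: electronic energies, gas phase, geometries from B3LYP-D3(BJ)/def2-SVP throughout. From B3LYP-D3(BJ)/def2-SVP to ωB97M-V/def2-TZVP this step's barrier goes from 35.2 kcal/mol to 28.0 kcal/mol: by -7.2 kcal/mol. In its class, 81 steps computed alike, the same change comes to -7.1 kcal/mol in the median and to between -7.7 kcal/mol and -6.7 kcal/mol in eight of ten: this step lies inside that span. What to allow for on a next step of this class computed alike: 0.6 kcal/mol around the barrier at B3LYP-D3(BJ)/def2-SVP with the class's median added, as in eight of ten or more of these steps. On this step itself 35.2 kcal/mol with the median added gives 28.1 kcal/mol, 0.1 kcal/mol from the 28.0 kcal/mol at ωB97M-V/def2-TZVP: within that allowance; taken as it is, the barrier at B3LYP-D3(BJ)/def2-SVP misses that at ωB97M-V/def2-TZVP by 7.2 kcal/mol; this step is one of the 81 steps counted.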